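How high is the barrier for `O(C)c1c(N/N=C(/C)c2c3c(c(cc(o3)=O)C)cc[c:2]2[O-:1])cccc1.[Cl:8][CH2:5]C(=O)NC>>c1c(=O)oc2c([c:2]([O:1][CH2:5]C(NC)=O)ccc2c1C)/C(=N\Nc1c(OC)cccc1)C.[Cl-:8]`, and how long are the two changing bonds at the transition state?

Seeing the structures, the forecaster thought that O1 of the substrate would attack C5 of the chloroacetamide from behind the C5-Cl8 bond and expel chloride. What happens here is a substitution of halide by an aryloxide. You can read the drawing for yourself: O1 carries the negative charge and is bonded to the ring carbon C2, C5 is the methylene carbon bearing Cl8, O1-C5 forms and C5-Cl8 breaks.

Next the forecaster reasoned about the barrier. An anion and a polar neutral molecule should attract each other strongly, so the electronic energy of the saddle point should lie close to that of the separated partners. The forecaster expected the amide carbonyl to activate C5 as well. But it judged the nucleophile to be rather weak. It reasoned that the charge would spread into the electron-poor ring system, and that the neighbouring hydrazone could accept some of it. Such effects should raise the saddle point above that of a simple phenoxide. On top of that, bringing two molecules together at a standard state should cost free energy.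

For the lengths, the forecaster reasoned that a stabilized oxygen anion would displace chloride with little driving force. It expected C5-Cl8 to be stretched and O1-C5 to stand well beyond its final length.

Now let us turn to the calculation. OrbMol v2 (a neural network potential) supplied the coordinates and energies. Values are gas-phase free energy (low modes after Grimme, at 298 K and 1 atm), counted from the isolated molecules, save where noted. The calculation yields a 20.6 kcal/mol barrier. The blind guess of 15.0 kcal/mol for the barrier lies 5.6 kcal/mol under the calculated value. For the step as a whole, the two sides differ by a reaction energy of 10.0 kcal/mol, between the isolated, relaxed molecules of both sides. The path was traced from a single starting conformer.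

Let us look closely at the saddle point itself. GFN2-xTB gave charges and Wiberg bond orders. The optimised structure has O1-C5 with a bond order of 0.38 at the saddle point and C5-Cl8 with a bond order of 0.45, next to C2-O1 with a bond order of 1.34. Its geometry shows an angle O1-C5-Cl8 of 173° at the transition state.

Take the forming bond on its own. The product has O1-C5 measuring 1.43 Å in the path's last minimum, and the saddle point has O1-C5 of length 1.97 Å at the saddle. The forecast of 1.97 Å for O1-C5 is exactly the calculated value.

On the chloride side, the reactant has C5-Cl8 measuring 1.78 Å at the reactant end, and the saddle point has C5-Cl8 of length 2.29 Å at the saddle point. The forecast of 2.15 Å for C5-Cl8 is 0.14 Å shorter than the calculated value. The potential mimics ωB97M-V/def2-TZVPD. The uphill reaction energy belongs to the gas phase, where nothing solvates the small halide ion; in a polar solvent such an alkylation as a rule runs downhill.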